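`[H]/[O+]=[C-:5]/[N:4](C)[C:2](=C)O`

Two bonds to deal with. C5-C2 forms. C2-N4 breaks. That is the whole list, and I start from it.

I read the reactant, `[H]/[O+]=[C-:5]/[N:4](C)[C:2](=C)O`. N4 sits in the middle. It carries a methyl group, it is bonded to C5, and it is bonded to C2. C5 is drawn with a negative formal charge and is doubly bonded to a protonated oxygen with a positive formal charge. C2 holds a hydroxyl group and a terminal methylene group.

Now the product, `C=[C:2](O)/[C:5](O)=[N:4]/C`. C2 has left N4 and is attached to C5. C5 keeps its oxygen as a hydroxyl group and is doubly bonded to N4. N4 keeps its methyl group. So the carbon group at C2 shifts from N4 to the neighbouring C5. The reacting atoms are C2, N4 and C5, and at the transition state they form a ring of three atoms.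

What is open? Where on the path does the transition state lie? How high is it? Do the two bonds change together or one after the other?

I need conventions to go on. Throughout, by bond order is meant the Wiberg bond order in the IAO basis, by charge the IAO charge. Also, energies are given in electronic energy at B3LYP-D3(BJ)/def2-SVP in the gas phase, unless something else is named, and a barrier is counted from the minimum at the reactant end of the path.

I walk the path from the reactant end. I look at the gap between C5 and C2, and at the link that N4 holds to C2. The calculation gives a point near the start: at 26% of the stretch of the path in which the bonds change the electronic energy at B3LYP-D3(BJ)/def2-SVP in the gas phase is 34.0 kcal/mol above the minimum at the reactant end of the path, with C5-C2 at 2.05 Å (bond order 0.12), C2-N4 at 1.46 Å (0.92).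

Next I want the top. Where is it? According to the calculation, the transition state comes at 64% of the stretch of the path in which the bonds change. I look at both distances in the three-membered ring there, and the calculation finds that at 64% of the stretch of the path in which the bonds change the electronic energy at B3LYP-D3(BJ)/def2-SVP in the gas phase is 48.1 kcal/mol above the minimum at the reactant end of the path, with C5-C2 at 1.60 Å (bond order 0.72), C2-N4 at 1.66 Å (0.57).

How high is the climb, stated as a barrier? The calculation gives a barrier of 48.1 kcal/mol in electronic energy above the minimum at the reactant end of the path at B3LYP-D3(BJ)/def2-SVP in the gas phase. Beside it, on the same geometry, the calculation gives a barrier of 48.9 kcal/mol in electronic energy above the minimum at the reactant end of the path at ωB97M-V/def2-TZVP//B3LYP-D3(BJ)/def2-SVP in the gas phase.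

Now the far side. I look at what is left between C2 and N4, and at the new carbon-carbon link. Close to the product end, the calculation finds that at 97% of the stretch of the path in which the bonds change the electronic energy at B3LYP-D3(BJ)/def2-SVP in the gas phase is 28.4 kcal/mol above the minimum at the reactant end of the path, with C5-C2 at 1.52 Å (bond order 0.94), C2-N4 at 2.09 Å (0.08).

One question remains, the sequence of the two bond changes. The calculation's answer is that along the path C2-N4 lags behind C5-C2.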